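`C[CH:7]=[C:5]=O.C[Si](C)(C)CC[CH:9]=[O:1]`

Which bonds have to be made and broken, and between which of the atoms C5, C7, C9 and O1, in `C[CH:7]=[C:5]=O.C[Si](C)(C)CC[CH:9]=[O:1]>>C[Si](C)(C)CC[C@@H:9]1[C@@H:7](C)[C:5](=O)[O:1]1`?

The step drawn here, read from left to right, is a [2+2] cycloaddition of a ketene with a carbonyl compound to a beta-lactone.

Two bonds are new on the product side. C7-C9 forms, joining the methyl-bearing carbon of the ketene to the aldehyde carbon. C5-O1 forms, joining the central ketene carbon to the aldehyde oxygen. C7-C5 drops to a single bond, and C9-O1 drops to a single bond. No atom leaves either molecule.

What does each reactant bring to these atoms? The ketene carries a methyl group and a hydrogen on C7, while C5 bears no hydrogen and holds its own oxygen by a double bond. The aldehyde carries a hydrogen on C9 and a chain of two methylene groups that ends at a silicon atom with three methyl groups.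

What is the product? It is one molecule, a ring of four atoms, O1, C5, C7 and C9, with the oxygen on C5 outside the ring. C7 and C9 are stereocentres in the drawn product, and the drawing fixes the configuration of each.

One set of geometries, optimised at B3LYP-D3(BJ)/def2-SVP, serves both levels; electronic energies in the gas phase are used throughout; a reaction energy is the difference between the separate, relaxed molecules of the two sides.

This step's reaction energy reads -34.0 kcal/mol at M06-2X/def2-TZVP and -36.0 kcal/mol at ωB97M-V/def2-TZVP; the shift is -2.0 kcal/mol.

Among the 383 steps counted for this class, the median shift is -1.7 kcal/mol and eight of ten fall between -2.2 kcal/mol and -1.2 kcal/mol; this step is among those counted and lies inside that span.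

With a further step of this class in hand, the estimate of the reaction energy at ωB97M-V/def2-TZVP is the value at M06-2X/def2-TZVP less 1.7 kcal/mol; 0.5 kcal/mol is the margin, as far as that span reaches from the median; that margin is on the change of level alone.

For this step the rule yields -34.0 kcal/mol less 1.7 kcal/mol, that is -35.7 kcal/mol; the calculation at ωB97M-V/def2-TZVP has -36.0 kcal/mol; the two values lie 0.3 kcal/mol apart, inside the margin.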